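On seeing `CN1C[C:6]1([CH3:9])[CH:2](N)[CH:3]=[O:1]` beside its two products, `CN1C[C:6]1=[CH2:9]` and `N/[CH:2]=[CH:3]/[OH:1]`, the forecaster thought of a fragmentation through a ring of reacting atoms. What can be read off the drawing itself? O1 is the oxygen of the aldehyde group and H9 sits on the methyl carbon C9. Between reactant and products, O1-H9 forms, C9-H9 breaks and C6-C2 breaks. C6-C9 rises to a double bond, C3-C2 rises to a double bond, and C3-O1 drops to a single bond. C6 belongs to a three-membered ring that also holds the methylated nitrogen, and C2 carries an amino group.

How high should the barrier be? The forecaster reasoned that a cleavage of this kind, with a carbonyl oxygen taking an unactivated methyl hydrogen, would be costly. It expected the amino group on C2 to help the developing double bond at that carbon. It also expected the ring nitrogen on C6 to ease any positive character there. Against that, the forecaster thought that making C6 trigonal inside the small ring would cost energy, and it weighed these effects into one guessed barrier.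

What should the saddle point look like? The forecaster judged both products to be high in energy, so it expected a transition state resembling the products, a late one. It expected C6-C2 to be strongly stretched there. The forecaster pictured H9 roughly in the middle between C9 and O1, and it guessed the length of C9-H9 from that.

The saddle point and the energies are the RGD1 data set's: electronic energies at B3LYP-D3/TZVP in the gas phase, each side as the set optimised it, each molecule on its own. The set assigned the saddle point to this reaction with a trained classifier and reports no path followed from it at a DFT level. Bond orders (Wiberg, IAO basis) and IAO charges are ours, at B3LYP-D3(BJ)/def2-SVP on the set's geometries.

The first thing to know is where the hydrogen stands. At the saddle point the reacting atoms form a ring of six atoms, and in it the optimised structure has a C9-H9 distance of 1.37 Å at the transition state. On that length: the forecast of 1.35 Å for C9-H9 was 0.02 Å too short, which counts as a hit. Its distance to the oxygen has to be known as well, and the geometry shows an O1-H9 distance of 1.23 Å.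

Next, the carbon-carbon bond that is lost. The calculation finds a C6-C2 distance of 2.43 Å. The forecast of 2.15 Å for C6-C2 was 0.28 Å too short.

Lengths alone say nothing on how much bonding is left, and bond orders answer that. The analysis assigns a C9-H9 bond order of 0.45 and an O1-H9 bond order of 0.43. For the carbon-carbon bond it assigns a C6-C2 bond order of 0.22. The bonds that only change their order can be asked too: there is a C6-C9 bond order of 1.36, a C3-C2 bond order of 1.48 and a C3-O1 bond order of 1.29.

How far has each bond come, as a share of its own change? For the hydrogen, O1-H9 stands at 50% of its change in bond order, and C9-H9 stands at 53% of its change in bond order. For the heavy-atom bond, C6-C2 stands at 76% of its change in bond order. Set side by side, C6-C2 is further along than C9-H9 at the transition state, and at the transition state, C9-H9 and O1-H9 are about equally far along. Over all three, the three forming and breaking bonds have made 59% of their change in bond order on average at the transition state. As to the look of the saddle point as a whole, the blind forecast that the transition state would be late does not hold: the transition state is central.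

What remains is the energy. How do the two sides stand to each other? The computed energies give a reaction energy of 40.0 kcal/mol. For the back reaction there is a reverse barrier of 13.9 kcal/mol above the separate products. In the forward direction the step has a 53.9 kcal/mol barrier above the reactant. Against this number, the blind forecast of 55.0 kcal/mol for the barrier was 1.1 kcal/mol too high, which counts as a hit.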